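Take the structures the forecaster saw: `C=[C:3]1[O:1][C:7](=O)[C@@:5]1(C)C(F)(F)F>>C=[C:3]=[C:5](C)C(F)(F)F.O=[C:7]=[O:1]`. What comes to mind at the first look? The forecaster thought of a four-membered ring that should split into two fragments. As drawn, from left to right, this step is a loss of carbon dioxide from a 4-alkylidene beta-lactone to an allene.

Read the drawing with me before going further. The ring holds C3, O1, C7 and C5. C3 carries the methylene end, C7 carries the carbonyl oxygen, and C5 carries a methyl group and a trifluoromethyl group. Two ring bonds break, C5-C7 and O1-C3. Now look to the right of the arrow: C3 stands in the middle of the allene, and C7 and O1 end up in carbon dioxide. The bonds C5-C3 and C7-O1 each rise to a double bond.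

What would you reason from there, with only this drawing in front of you? The forecaster reasoned that the cost would depend on how much bond breaking must come before the new pi bonds pay back. It argued that the groups on C5 should matter most. As C5-C7 stretches, negative charge should gather on C5, and the trifluoromethyl group should stabilize that charge by induction. Stretching O1-C3 should put cationic character on a vinylic carbon, and the forecaster judged that unfavourable. The forecaster expected C5-C7 to be the more stretched of the two bonds at the saddle point. The two new pi bonds should help pay for the climb, and the trifluoromethyl group should help further, but the loss of two ring bonds would still have to be paid for. The forecaster pictured partly broken bonds and an allene that is not yet linear at the saddle point. That should place the transition state midway between reactant and products.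

Now you can turn to the calculation, and energies need a convention: barriers are counted from the reactant at its lowest located minimum; unless something else is named they are given in electronic energy, in the gas phase, at PBE0-D3(BJ)/def2-SVP//B3LYP-D3(BJ)/def2-SVP. Where do the two sides of the arrow lie relative to each other? Between them the calculation places a 6.4 kcal/mol reaction energy in electronic energy between the separate, relaxed molecules of the two sides at PBE0-D3(BJ)/def2-SVP//B3LYP-D3(BJ)/def2-SVP in the gas phase.

What does a surrounding medium do to the climb? Going from the gas phase to a conductor-like polarizable continuum model of toluene at B3LYP-D3(BJ)/def2-SVP, in electronic energy, lowers the barrier, counted from the reactant at its lowest located minimum, by 1.4 kcal/mol. With the other continuum treatment of that medium, going from the gas phase to the SMD (solvation model based on density) continuum model of toluene at B3LYP-D3(BJ)/def2-SVP, in electronic energy, lowers the barrier, counted from the reactant at its lowest located minimum, by 1.1 kcal/mol. Now a second medium: going from the gas phase to a conductor-like polarizable continuum model of acetonitrile at B3LYP-D3(BJ)/def2-SVP, in electronic energy, lowers the barrier, counted from the reactant at its lowest located minimum, by 2.7 kcal/mol. Its other continuum treatment follows: going from the gas phase to the SMD (solvation model based on density) continuum model of acetonitrile at B3LYP-D3(BJ)/def2-SVP, in electronic energy, lowers the barrier, counted from the reactant at its lowest located minimum, by 2.5 kcal/mol.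

And how high is the climb itself? With the saddle point and the minima on both sides kept as optimised at B3LYP-D3(BJ)/def2-SVP, the barrier in electronic energy above the reactant at its lowest located minimum in the gas phase comes to 48.4 kcal/mol at B3LYP-D3(BJ)/def2-SVP, 47.3 kcal/mol at B3LYP-D3(BJ)/6-31G(d), 52.8 kcal/mol at M06-2X/def2-TZVP, 55.4 kcal/mol at ωB97X-D/def2-SVP and 53.4 kcal/mol at PBE0-D3(BJ)/def2-SVP. The blind forecast of 38.0 kcal/mol for the barrier in electronic energy above the reactant at its lowest located minimum at PBE0-D3(BJ)/def2-SVP//B3LYP-D3(BJ)/def2-SVP in the gas phase lies 15.4 kcal/mol under the calculated value.

What does the path look like? The path runs in one stage. Take the bond to the carboxyl carbon now. The optimised structures start you with C5-C7 measuring 1.55 Å at the reactant end of the path and bring you to C5-C7 measuring 1.87 Å at the transition state. The forecast of 2.12 Å for C5-C7 is 0.25 Å longer than the calculated value.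

And the bond to the ring oxygen? Here you meet O1-C3 measuring 1.40 Å at the reactant end of the path and O1-C3 measuring 2.07 Å at the transition state. The forecast of 1.98 Å for O1-C3 is 0.09 Å shorter than the calculated value and counts as a hit.

One definition comes next: charges are IAO charges and bond orders are Wiberg bond orders in the IAO basis, at B3LYP-D3(BJ)/def2-SVP. Look at the oxygen and the carboxyl carbon of the ring. The calculation has -0.32 e on O1 at the reactant end of the path and -0.47 e on O1 at the transition state. Beside these stand 0.53 e on C7 at the reactant end of the path and 0.60 e on C7 at the transition state.

How far have the bonds come at the saddle point? For the two that break, you find a bond order of 0.46 for C5-C7 and a bond order of 0.24 for O1-C3. For the two that become double bonds, you find a bond order of 1.26 for C5-C3 and a bond order of 1.49 for C7-O1. On the scale of each bond's own change, C5-C7 stands at 49% of its change in bond order. Its partner reads differently: O1-C3 stands at 76% of its change in bond order. On average the two breaking bonds stand at 62% of their change in bond order. The calculation also assigns a synchronicity of 0.78 at the transition state. At the transition state, C5-C7 is less advanced than O1-C3. The forecaster's expectation that C5-C7 would be the more stretched of the two bonds does not hold.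

As for the place of the saddle point on the path, the blind forecast that the transition state would be central does not hold: the transition state is late. On the same geometries the more reliable ωB97M-V/def2-TZVP gives this step a barrier of 51.7 kcal/mol and a reaction energy of -0.7 kcal/mol. In electronic energy the step then lies too near zero to be called uphill or downhill.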